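The ring of atoms in which the bonds change belongs to the saddle point of this reaction: `[H]/[N:1]=[CH:2]/OC.O[CH2:7][CH2:6][OH:5]>>CO[CH:2]([NH2:1])[CH2:7]O.[O:5]=[CH2:6]`. What changes in this step is this: a carbon-carbon bond forms, a hydrogen-nitrogen bond forms, a carbon-carbon bond breaks, a hydrogen-oxygen bond breaks, a carbon-oxygen single bond becomes a double bond and a carbon-nitrogen double bond becomes a single bond; the class of this step holds steps that start from two molecules, taken from a public data set and computed anew, that share one pattern of such changes with it. The sorting looks at the changing bonds and at which of them share an atom, at nothing beyond in the molecules; the members hold up to 10 non-hydrogen atoms.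

Which atoms make up that ring? At the saddle point six reacting atoms form it: N1, C2, C7, C6, O5 and H5, in that sequence round the ring, with H5 closing it back to N1.

What does each molecule bring to it? The molecule `[H]/[N:1]=[CH:2]/OC` is an imidate, methyl formimidate. Its C2 bears a methoxy group and one hydrogen and stands in a double bond to N1, and N1 carries one hydrogen of its own. The molecule `O[CH2:7][CH2:6][OH:5]` is ethane-1,2-diol: two methylene carbons, C6 and C7, joined to each other, each with a hydroxyl group. O5 is the oxygen of the hydroxyl group on C6, and H5 is its hydrogen.

Which bonds change between these atoms? Within the diol, C7-C6 breaks and O5-H5 breaks. C7-C2 forms, joining a carbon of the diol to the imidate carbon, and H5-N1 forms, placing the hydroxyl hydrogen on the imidate nitrogen. C6-O5 rises to a double bond, and C2-N1 drops to a single bond.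

What comes out? One product, `CO[CH:2]([NH2:1])[CH2:7]O`, holds the new bonds C7-C2 and H5-N1: C2 now bears a methoxy group, an amino group, one hydrogen and C7. The other product, `[CH2:6]=[O:5]`, is formaldehyde, built from C6 and O5.

B3LYP-D3(BJ)/def2-SVP for energies, geometries and harmonic frequencies alike, ideal gases at 298.15 K and 1 atm each; in this class two molecules meet at the saddle point, and barriers count from the separated molecules. From electronic to Gibbs free energy a barrier adds three changes: zero-point energy, thermal enthalpy, and entropy times minus the temperature. This step's barrier: 55.1 kcal/mol in electronic energy, 67.5 kcal/mol in free energy; the correction is +12.4 kcal/mol. By itself the entropy term is +13.3 kcal/mol: two molecules that moved freely are one unit at the saddle point, and that motion is now vibration. The class is counted over 129 steps: their median correction is +11.1 kcal/mol, and four in five of them fall between +9.9 kcal/mol and +12.4 kcal/mol; the step told here lies at the upper end of that range. For a further step of the class: its electronic barrier plus 11.1 kcal/mol, margin 1.3 kcal/mol: enough in at least four of five counted steps. This step's own sum, 66.2 kcal/mol, misses the computed 67.5 kcal/mol by 1.3 kcal/mol: inside the margin. B3LYP-D3(BJ)/def2-SVP puts this step's electronic barrier too low: on the same geometries ωB97M-V/def2-TZVP gives 68.2 kcal/mol.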